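The forecaster could see the drawn structures, the list of bonds that change, and the method and medium to be used; it saw no number of the calculation. The reaction is `C=[CH:1][N:4](O)[C:7](C)=O>>C[CH:7]=O.C=[C:1]=[N:4]O`. The reactant `C=[CH:1][N:4](O)[C:7](C)=O` carries on N4 three groups: a vinyl group attached through C1, a hydroxyl group, and an acetyl group attached through the carbonyl carbon C7. The products are two molecules, `C[CH:7]=O` and `C=[C:1]=[N:4]O`. Between the two drawings C1-H1 breaks, N4-C7 breaks and C7-H1 forms, and N4-C1 rises to a double bond. The reacting atoms C1, N4, C7 and H1 form a ring of four atoms at the transition state.

The forecaster reasoned that a hydrogen shift in such a small ring would be geometrically awkward. It reasoned that H1 would have to move between two carbons joined only through nitrogen, and that overlap at the migrating hydrogen would be poor. On the barrier the forecaster concluded that it should stand above what a six-centre transfer would need. The forecaster thought that the hydroxyl group on N4 might lend lone-pair density to help expel the carbonyl fragment, but it judged that this would not relieve the difficulty. The forecaster held that the methyl group on C7 would be a spectator. The forecaster argued that the cumulated product would be costly and that the stabilisation of the amide would be lost, so it expected a transition state shaped like the products. H1 was expected to be substantially detached from C1 and to stand somewhat closer to C7 than to C1.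

The geometry of the saddle point comes next. The calculation gives lengths of 1.31 Å for C7-H1 and 1.46 Å for C1-H1 and 1.88 Å for N4-C7 at the transition state. On the two distances to the migrating hydrogen, C1-H1 at the transition state, 1.46 Å, is longer than C7-H1, 1.31 Å.

How far has each bond changed? A convention is needed here: bond orders are Wiberg bond orders in the IAO basis and charges are IAO charges, at B3LYP-D3(BJ)/def2-SVP on the data set's geometries. The calculation gives a bond order of 0.49 for C7-H1 at the transition state, a bond order of 0.33 for C1-H1 and a bond order of 0.46 for N4-C7. For the fourth bond of the ring the calculation gives a bond order of 1.33 for N4-C1. On the shares of change: C7-H1 has made 55% of its change in bond order, and C1-H1 has made 65% of its change in bond order. For the amide bond, N4-C7 has made 61% of its change in bond order. As a mean, on average the three forming and breaking bonds stand at 60% of their change in bond order. The calculation also gives a synchronicity of 0.96 at the transition state. The charges in the ring are H1 with a charge of 0.07 e at the transition state, C1 with a charge of 0.18 e and N4 with a charge of -0.18 e. The carbonyl carbon appears as C7 with a charge of 0.36 e.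

The remaining question is how high the saddle point stands. A convention holds for all energies: unless something else is named, an energy here is an electronic energy at B3LYP-D3/TZVP in the gas phase, and a barrier is counted from the reactant as the data set optimised it on its own. The energies are the RGD1 data set's own, at B3LYP-D3/TZVP; the set assigned the saddle point to this reaction with a trained classifier and reports no path followed from it at a DFT level; bond orders and charges are ours, at B3LYP-D3(BJ)/def2-SVP on the data set's geometries. For the forward direction the calculation gives a 93.6 kcal/mol barrier in electronic energy at B3LYP-D3/TZVP in the gas phase (above the reactant as the data set optimised it on its own). For the balance of the two sides it gives a reaction energy of 40.1 kcal/mol in electronic energy at B3LYP-D3/TZVP in the gas phase (between the molecules of the two sides, each as the data set optimised it on its own). For the back reaction, in which the two products combine, it gives a reverse barrier of 53.5 kcal/mol in electronic energy at B3LYP-D3/TZVP in the gas phase (above the separate products, each as the data set optimised it on its own).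

The verdicts can now be taken item by item. On the forming bond to hydrogen: the blind forecast of 1.38 Å for C7-H1 at the transition state came out 0.07 Å too long, which counts as a hit. On the breaking bond to hydrogen: the forecast of 1.42 Å for C1-H1 came out 0.04 Å too short, which counts as a hit. On the position of the saddle point: the blind forecast that the transition state would be late holds: the transition state is late. On the height: the blind forecast of 62.0 kcal/mol for the barrier in electronic energy at B3LYP-D3/TZVP in the gas phase (above the reactant as the data set optimised it on its own) came out 31.6 kcal/mol too low.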